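`CC(C)CCn1cc(COc2cc(F)ccc2[CH:5]=[O:4])nn1.[RuH:1]<-1<-2<-3<-4<-5<-6([N](CC[NH2:3]1)S(=O)(=O)c1ccc(cc1)C)<-[cH]1[c]6(C)[cH]5[c]4(C)[cH]3[c]12C`

Right next to Ru1 sit the hydride H1 and the amine nitrogen N3 with its hydrogen H3, and those two hydrogens are the atoms to track in these notes. Across from them is the partner, a benzaldehyde with its carbonyl at C5 and O4, whose benzene ring also carries a fluorine and an ether arm ending in a triazole with an isopentyl tail. Here is the whole step: `CC(C)CCn1cc(COc2cc(F)ccc2[CH:5]=[O:4])nn1.[RuH:1]<-1<-2<-3<-4<-5<-6([N](CC[NH2:3]1)S(=O)(=O)c1ccc(cc1)C)<-[cH]1[c]6(C)[cH]5[c]4(C)[cH]3[c]12C>>CC(C)CCn1cc(COc2cc(F)ccc2[CH2:5][OH:4])nn1.[Ru:1]<-1<-2<-3<-4<-56([NH:3]CC[N]6S(c6ccc(C)cc6)(=O)=O)<-[c]6(C)[cH]1[c]2(C)[cH]5[c]3(C)[cH]64`. In the starting complex Ru1 bears mesitylene and a tosylated ethylenediamine. An arrow marks a ligand atom that lends electrons to the metal, and arrows from neighbouring carbons stand together for one side-on hold. What happens here is the reduction of a carbonyl group by a ruthenium hydride and the amine bound beside it. As the drawing has it, C5-H1 and O4-H3 form while Ru1-H1 and N3-H3 break. Both energies and geometries were taken from a neural network potential named OrbMol v2. The two drawn molecules form one complex at the start and at the end. In the arrangement computed, the aromatic ring on C5 points away from the ring ligand of Ru1.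

The forecaster saw the drawing, the kind of step, the method and a note on the starting form, and no number. The forecaster pictured a concerted, outer-sphere delivery in which the metal never held the carbonyl, with ruthenium passing H1 to C5 while the polarised N3-H3 bond hydrogen-bonded to O4 and then gave up its proton, the hydride running ahead. It judged the hydride fairly hydridic, given the electron-rich methylated ring and the sulfonamide donor, and it took the unhindered aldehyde as strongly electrophilic, with a mild pull from the fluorine partly offset by the ortho ether oxygen. It reasoned that, with the aryl group turned away from the ring ligand, the usual attractive contact between ring hydrogens and arene was missing, though steric strain stayed small. It expected a hydrogen-bonded encounter complex at the start and, counting from that stabilised minimum, a small barrier. It placed the saddle point early to middling, with C5-H1 still long and Ru1-H1 only modestly stretched. For the energy change, it weighed the new carbon-hydrogen and oxygen-hydrogen bonds against the unsaturated amido metal fragment left behind, allowed the alcohol some compensation through a strong hydrogen bond to N3 or contact with the metal, and committed to slight exothermicity.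

Now for what the calculation found, geometry first and energies after. Start with the hydride. C5-H1 reads 1.22 Å in the transition structure, and the guess for C5-H1 in the transition state, 1.65 Å, was 0.43 Å too long. Ru1-H1 is 1.94 Å at the saddle point, and on Ru1-H1 at the saddle the forecaster said 1.70 Å, which is 0.24 Å too short. Next comes the other hydrogen. N3-H3 is 1.16 Å at the saddle, and at the transition state O4-H3 stands at 1.36 Å. O4-C5 is 1.33 Å at the saddle point, and Ru1-N3 measures 2.09 Å in the transition structure. The angle Ru1-H1-C5 measures 138° at the saddle, and the angle N3-H3-O4 is 163° at the saddle. At the saddle point the hydride lies nearer to carbon than to the metal but still bridges both, and the proton is on the move. Bond lengths at the start and the end are left out, as too few were checked. A stop on the way, at an ion pair in which only the hydride has moved, is not ruled out by this method, and it would mean a second saddle point.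

On to the energies. OrbMol v2 approximates ωB97M-V/def2-TZVPD; a small network taught at that level on similar steps corrected its electronic energies. Zero-point energy is not part of the electronic energies, and a hydrogen moves in this step. Barriers count from the starting minimum, as gas-phase electronic energy. Going up takes a climb of 17.2 kcal/mol to the saddle point. The barrier counts from one conformer and arrangement of the partners, and a lower one is not ruled out. The guess for the barrier, 7.0 kcal/mol, proved 10.2 kcal/mol too low. Counted from the start, the final form is 3.2 kcal/mol higher. On end minus start the forecaster offered -3.0 kcal/mol, which is 6.2 kcal/mol too low. That leaves 14.0 kcal/mol for the reverse step.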